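`c1ccc(C/[CH:6]=[CH:3]/[CH2:2][O:5][CH:8]=[CH2:7])cc1`

Six atoms carry the whole change, and at the saddle point they stand in one ring: O5, C2, C3, C6, C7 and C8, in the shape called boat. In the reactant `c1ccc(C/[CH:6]=[CH:3]/[CH2:2][O:5][CH:8]=[CH2:7])cc1` these atoms make an open chain. O5 joins the methylene carbon C2 to the vinyl carbon C8; C8 is doubly bonded to the terminal C7; on the other side C2 is attached to C3, which is doubly bonded to C6, and C6 bears the benzyl group. In the product `c1ccc(C[C@H:6]([CH2:7][CH:8]=[O:5])[CH:3]=[CH2:2])cc1` the two chain ends are joined. C7-C6 forms and O5-C2 breaks. C8-O5 rises to a double bond, the carbonyl of an aldehyde, and C2-C3 rises to a double bond, a terminal vinyl group. C7-C8 drops to a single bond, and C3-C6 drops to a single bond. C6 then holds four different groups and is a stereocentre. The phenyl ring takes no part in the bond changes.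

How high does this saddle point lie above the reactant, and how much energy does the step set free? How far does each answer depend on the level that is asked? A convention comes before any number: what follows is electronic energy at B3LYP-D3(BJ)/def2-SVP in the gas phase wherever nothing else is named, with each barrier counted from the reactant at its lowest located minimum. The optimised structures yield a barrier of 31.6 kcal/mol in electronic energy above the reactant at its lowest located minimum at B3LYP-D3(BJ)/def2-SVP in the gas phase. The step as a whole has a -16.3 kcal/mol reaction energy in electronic energy between the separate, relaxed molecules of the two sides at B3LYP-D3(BJ)/def2-SVP in the gas phase.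

The same name without its dispersion term comes next, with a barrier of 35.3 kcal/mol in electronic energy above the reactant at its lowest located minimum at B3LYP/def2-SVP//B3LYP-D3(BJ)/def2-SVP in the gas phase. Stated as a difference, at B3LYP-D3(BJ)/def2-SVP, in electronic energy, the D3(BJ) dispersion term lowers the barrier, counted from the reactant at its lowest located minimum, by 3.7 kcal/mol. The reaction energy there is a -12.0 kcal/mol reaction energy in electronic energy between the separate, relaxed molecules of the two sides at B3LYP/def2-SVP//B3LYP-D3(BJ)/def2-SVP in the gas phase.

Three levels share a second name and differ in basis set. With the first basis set the result is a barrier of 39.5 kcal/mol in electronic energy above the reactant at its lowest located minimum at M06-2X/6-31G(d)//B3LYP-D3(BJ)/def2-SVP in the gas phase; in electronic energy in the gas phase, the change from B3LYP-D3(BJ)/def2-SVP to M06-2X/6-31G(d)//B3LYP-D3(BJ)/def2-SVP raises the barrier, counted from the reactant at its lowest located minimum, by 7.9 kcal/mol. The second basis set of this group yields a barrier of 38.6 kcal/mol in electronic energy above the reactant at its lowest located minimum at M06-2X/6-311+G(d,p)//B3LYP-D3(BJ)/def2-SVP in the gas phase, and in electronic energy in the gas phase, the change from B3LYP-D3(BJ)/def2-SVP to M06-2X/6-311+G(d,p)//B3LYP-D3(BJ)/def2-SVP raises the barrier, counted from the reactant at its lowest located minimum, by 7.0 kcal/mol. For the third, in electronic energy in the gas phase, the change from B3LYP-D3(BJ)/def2-SVP to M06-2X/def2-TZVP//B3LYP-D3(BJ)/def2-SVP raises the barrier, counted from the reactant at its lowest located minimum, by 8.0 kcal/mol. What remains is the range-separated level, for which in electronic energy in the gas phase, the change from B3LYP-D3(BJ)/def2-SVP to ωB97X-D/def2-SVP//B3LYP-D3(BJ)/def2-SVP raises the barrier, counted from the reactant at its lowest located minimum, by 7.5 kcal/mol.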